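`CC(=O)N(C)[CH2:7][CH2:1][S@:8](C)=[O:2]`

H7-O2, H7-C7, C1-S8, C7-C1 and S8-O2 are the bonds that change in `CC(=O)N(C)[CH2:7][CH2:1][S@:8](C)=[O:2]>>CC(=O)N(C)[CH:7]=[CH2:1].C[S:8][OH:2]`. Without the labels, the reactant is `CC(=O)N(C)CC[S@](C)=O` and the two products are `C=CN(C)C(C)=O` and `CSO`. The step drawn here, read from left to right, is a sulfoxide syn elimination. One molecule goes in and two come out, and no atom carries a formal charge on either side as drawn. The reactant has no ring: a sulfoxide group stands on one side of it and a nitrogen bearing an acetyl group and a methyl group on the other. Between them lie two methylene carbons, C7 and C1. C7 is bonded to the nitrogen and to C1, and it carries two hydrogens, one of them the named H7. C1 is bonded to C7 and to S8, and it carries two hydrogens of its own. S8 bears C1, a methyl group and the oxygen O2, which is drawn with a double bond to sulfur, and S8 is drawn as a stereocentre. The reacting atoms thus have nitrogen on C7, sulfur on C1, and a methyl group on the sulfur that also holds O2.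

In this step one bond forms and two break. H7-O2 forms: the hydrogen H7 moves from carbon to the sulfoxide oxygen. H7-C7 breaks at the carbon that bears the nitrogen. C1-S8 breaks at the neighbouring carbon, and this detaches the sulfur with its methyl group and its oxygen. C7-C1 rises to a double bond, and the two methylene carbons become the two alkene carbons of the product `[CH2:1]=[CH:7]N(C)C(C)=O`. In that molecule the nitrogen keeps its acetyl and methyl groups and is bonded to a vinyl group, in which C7 holds one hydrogen and C1 forms the methylene end with its two hydrogens. In the other product, S8 is bonded to the methyl group and to O2, and O2 is bonded to the former H7, which gives a hydroxyl group on sulfur. O2 stays attached to S8 from one side of the reaction to the other, though S8-O2 drops to a single bond, and the acetyl group appears in none of the bond changes.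

At B3LYP-D3(BJ)/def2-SVP in the gas phase: electronic energies, counted from the minimum at the reactant end of the path; a bond's progress is the share made of its change in Wiberg bond order between the path's two ends. 26.6 kcal/mol is the barrier, -1.7 kcal/mol the reaction energy. At the saddle point H7-O2 measures 1.29 Å (bond order 0.40), H7-C7 measures 1.33 Å (bond order 0.47) and C1-S8 measures 2.43 Å (bond order 0.41). On the mean the three forming and breaking bonds have come 51% of their way at the saddle point; the 65 steps of its class computed alike show a median of 50%, eight of ten between 49% and 52%: this step lies at the upper edge of that span, within a point of its end. These steps split at their median reaction energy, +1.2 kcal/mol: the half with the lower reaction energies has its saddle points at a median of 50%, the other half at 51%: within a point of each other: in this class the two halves do not part; this step is of the half with the lower reaction energies. Over 154 classes computed alike the classes' saddle points lie at a median of 26% in the most downhill third of the classes, by their median reaction energies (-108.0 kcal/mol to -35.0 kcal/mol), of 39% in the middle third and of 51% in the third at the uphill end (-10.0 kcal/mol to +38.3 kcal/mol); this step's class, at +1.2 kcal/mol, stands in the last third; for related steps textbooks know this direction, the more downhill the earlier the saddle point, as the Hammond postulate. Eight of ten or more of the steps of this step's class keep within 2 points of its median; allow for as much on a next step of the class. Oxidised sulfur needs a larger basis than def2-SVP. With the geometries unchanged, a better level, ωB97M-V/def2-TZVP, gives this step a barrier of 40.0 kcal/mol and a reaction energy of +9.0 kcal/mol. In electronic energy the step is therefore uphill, not downhill. At ωB97M-V/def2-TZVP the median reaction energy for this step's class would be about +10 kcal/mol in place of +1.2 kcal/mol.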